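Start with the bonds in `CO[C@H:4]([CH:8]=[CH2:1])[O:7][C:5](C(F)(F)F)=[NH:2]>>CO/[CH:4]=[CH:8]/[CH2:1][NH:2][C:5](C(F)(F)F)=[O:7]`: N2-C1 has to form and O7-C4 has to break. The step drawn here, read from left to right, is a [3,3]-sigmatropic rearrangement of an allylic imidate to an amide (the Overman type).

Now read the reactant `[CH2:1]=[CH:8][C@@H:4](OC)[O:7][C:5](=[NH:2])C(F)(F)F` atom by atom. C4 carries a hydrogen, the methoxy group, O7 and the vinyl carbon C8. C8 is double-bonded to the terminal carbon C1. O7 is joined to C5, which bears the trifluoromethyl group and is double-bonded to N2. You can walk from N2 through C5, O7, C4 and C8 to C1, a chain of six atoms whose two ends are the atoms of the new bond.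

Now the product `CO/[CH:4]=[CH:8]/[CH2:1][NH:2][C:5](=[O:7])C(F)(F)F`. N2 is joined to C1 and stays on C5. C5-O7 rises to a double bond and N2-C5 drops to a single bond, so C5 is now the carbon of an amide carbonyl with the trifluoromethyl group on it. C4-C8 rises to a double bond, C8-C1 drops to a single bond, and the methoxy group now stands on that new double bond. At the transition state the reacting atoms form a ring of six atoms, a chair.

Two conventions before we walk the path. By bond order is meant the Wiberg bond order in the IAO basis. Energies are given in electronic energy at B3LYP-D3(BJ)/def2-SVP in the gas phase and a barrier is counted from the minimum at the reactant end of the path, unless something else is named.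

Keep your eye on N2-C1 and O7-C4 in the calculation: at 3% of the stretch of the path in which the bonds change, the electronic energy at B3LYP-D3(BJ)/def2-SVP in the gas phase is 14.1 kcal/mol above the minimum at the reactant end of the path, with N2-C1 at 2.78 Å (bond order 0.02), O7-C4 at 1.58 Å (0.73).

Where does the transition state lie? The transition state is reached at 42% of the stretch of the path in which the bonds change.

How high is it? The climb comes out as a 23.7 kcal/mol barrier above the minimum at the reactant end of the path, in electronic energy at B3LYP-D3(BJ)/def2-SVP in the gas phase. Beside that figure stands a 28.9 kcal/mol barrier above the minimum at the reactant end of the path, in electronic energy at ωB97M-V/def2-TZVP//B3LYP-D3(BJ)/def2-SVP in the gas phase.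

And how far have the bond changes come there? Judged by how far the bond changes have come at the transition state, 46% on average (under 40% early, over 60% late), the transition state is central; the per cent of the stretch says where it lies on the way, which is another measure.

Now ask yourself about the two drawn bonds: do they change together, or one after the other? Along the path N2-C1 lags behind O7-C4.

Where along the stretch does each of them reach the midpoint of its change? O7-C4 has made half of its change by 25% of the stretch of the path in which the bonds change, and N2-C1 has made half of its change by 62% of that stretch. Along the path the bonds change in one stage.

Look once more at N2-C1 and O7-C4 as computed: at 98% of the stretch of the path in which the bonds change, the electronic energy at B3LYP-D3(BJ)/def2-SVP in the gas phase is 3.1 kcal/mol above the minimum at the reactant end of the path, with N2-C1 at 1.53 Å (bond order 0.90), O7-C4 at 2.57 Å (0.02). From the point at 98% of that stretch the energy has 19.5 kcal/mol yet to fall to the minimum at the product end of the path. The step has a reaction energy of -16.4 kcal/mol between the minima at the two ends of the path, in electronic energy at B3LYP-D3(BJ)/def2-SVP in the gas phase.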